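The ring of reacting atoms at the saddle point of `COC(=O)[c:3]1o[cH:2][cH:8][cH:7]1.CCOC[CH:9]=[O:4]>>CCOC[C@H:9]1[C@@H:2]2O[C@@:3](C(=O)OC)([CH:7]=[CH:8]2)[O:4]1` has six members: C2, C8, C7, C3, O4 and C9, and the saddle point is endo. In `COC(=O)[c:3]1[cH:7][cH:8][cH:2]o1`, C3 carries the ester group and, like C2, is bonded to the ring oxygen, while C8 and C7 link C2 and C3 along the other side of that ring. In `CCOC[CH:9]=[O:4]`, C9 and O4 are the two ends of the aldehyde group. The step drawn here, read from left to right, is a hetero-Diels-Alder reaction of a diene with a heterodienophile.

Two bonds form, C2-C9 and C3-O4, and each joins the two molecules. As drawn, C2-C8 drops to a single bond, C7-C3 drops to a single bond, C9-O4 drops to a single bond, and C8-C7 rises to a double bond. The product `CCOC[C@@H:9]1[O:4][C@:3]2(C(=O)OC)[CH:7]=[CH:8][C@H:2]1O2` keeps the ring oxygen between C2 and C3 and the ester group on C3.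

The saddle point and the minima on both sides were optimised at B3LYP-D3(BJ)/def2-SVP, and each further level discussed here is a single point on those geometries. Three questions are open. How high does the saddle point stand above the two separated molecules? What energy lies between the two sides of the reaction? And how far do these two numbers differ from one level to the next? The discussion covers this one saddle point and its two sides, and it takes the levels in the order that their names suggest.

Unless something else is named, an energy here is an electronic energy at B3LYP-D3(BJ)/def2-SVP in the gas phase and a barrier is counted from the separated molecules. For the level of the optimisation, the calculation finds a barrier of 22.2 kcal/mol in electronic energy above the separated molecules at B3LYP-D3(BJ)/def2-SVP in the gas phase. Between the two sides stands a reaction energy of 10.1 kcal/mol in electronic energy between the separate, relaxed molecules of the two sides at B3LYP-D3(BJ)/def2-SVP in the gas phase.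

A first single point, with the basis set of the geometry's level, yields a barrier of 30.8 kcal/mol in electronic energy above the separated molecules at B3LYP/def2-SVP//B3LYP-D3(BJ)/def2-SVP in the gas phase. Beside that barrier stands a reaction energy of 18.8 kcal/mol in electronic energy between the separate, relaxed molecules of the two sides at B3LYP/def2-SVP//B3LYP-D3(BJ)/def2-SVP in the gas phase. From B3LYP-D3(BJ)/def2-SVP to B3LYP/def2-SVP//B3LYP-D3(BJ)/def2-SVP the barrier, counted from the separated molecules, rises by 8.6 kcal/mol; both barriers are in electronic energy in the gas phase.

A second single point, with a change of basis set, brings a barrier of 30.0 kcal/mol in electronic energy above the separated molecules at B3LYP/6-31G(d)//B3LYP-D3(BJ)/def2-SVP in the gas phase. Beside that barrier stands a reaction energy of 17.5 kcal/mol in electronic energy between the separate, relaxed molecules of the two sides at B3LYP/6-31G(d)//B3LYP-D3(BJ)/def2-SVP in the gas phase. From B3LYP-D3(BJ)/def2-SVP to B3LYP/6-31G(d)//B3LYP-D3(BJ)/def2-SVP the barrier, counted from the separated molecules, rises by 7.8 kcal/mol; both barriers are in electronic energy in the gas phase.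

A third single point, with another functional and another basis set, arrives at a barrier of 25.3 kcal/mol in electronic energy above the separated molecules at M06-2X/6-311+G(d,p)//B3LYP-D3(BJ)/def2-SVP in the gas phase. Beside that barrier stands a reaction energy of 6.1 kcal/mol in electronic energy between the separate, relaxed molecules of the two sides at M06-2X/6-311+G(d,p)//B3LYP-D3(BJ)/def2-SVP in the gas phase. From B3LYP-D3(BJ)/def2-SVP to M06-2X/6-311+G(d,p)//B3LYP-D3(BJ)/def2-SVP the barrier, counted from the separated molecules, rises by 3.1 kcal/mol; both barriers are in electronic energy in the gas phase.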